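`C[C:5](C)=[C:9]=O.CCC[CH:6]=[O:8]>>CCC[C@@H:6]1[C:5](C)(C)[C:9](=O)[O:8]1`

`C[C:5](C)=[C:9]=O.Fc1cc(F)cc([CH:6]=[O:8])c1>>C[C:5]1(C)[C:9](=O)[O:8][C@H:6]1c1cc(F)cc(F)c1`

As drawn, from left to right, either reaction is a [2+2] cycloaddition of a ketene with a carbonyl compound to a beta-lactone.

Same in both the propyl member and the 3,5-difluorophenyl member: the ketene partner, dimethylketene. C5 carries two methyl groups and is double-bonded to C9, and C9 is double-bonded to its own oxygen. The other molecule is an aldehyde in both members, with C6 as the carbonyl carbon, bearing one hydrogen, and O8 as the carbonyl oxygen. Two bonds form, the same two in each member: C5-C6 and C9-O8. C5-C9 drops to a single bond, and C6-O8 drops to a single bond. No atom leaves: all the atoms of the two reactants end up in the one product.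

The group that changes sits on C6, directly on an atom that gains a bond. In the propyl member the aldehyde is butanal, and C6 carries a straight chain of three carbons. In the 3,5-difluorophenyl member C6 is attached to one carbon of a benzene ring, and the ring has a fluorine at both positions meta to that carbon. Those two fluorines are further off from the reacting atoms.

Each product is a beta-lactone, with a four-membered ring of three carbons and one oxygen. Going round the ring: C5, C9, O8, C6, and back to C5. C9 keeps its oxygen as the lactone carbonyl, C5 keeps both methyl groups, and C6 holds its hydrogen and the varied group.

One set of geometries, from B3LYP-D3(BJ)/def2-SVP, serves both levels; every barrier below is an electronic energy in the gas phase; which barrier is the lower is said only for gaps over 1.0 kcal/mol; either member's barrier starts from the separated molecules.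

At B3LYP-D3(BJ)/def2-SVP the calculation gives 22.0 kcal/mol for the propyl member and 20.3 kcal/mol for the 3,5-difluorophenyl member; the 3,5-difluorophenyl member's is the lower by 1.7 kcal/mol.

The barriers at B3LYP-D3(BJ)/def2-TZVP are 24.9 kcal/mol for the propyl member and 23.7 kcal/mol for the 3,5-difluorophenyl member: the 3,5-difluorophenyl member has the lower one, by 1.2 kcal/mol.

Set against B3LYP-D3(BJ)/def2-SVP, B3LYP-D3(BJ)/def2-TZVP moves the propyl member's barrier by +2.9 kcal/mol and the 3,5-difluorophenyl member's by +3.4 kcal/mol; the gap, the 3,5-difluorophenyl member's barrier less the propyl member's, goes from -1.7 kcal/mol to -1.2 kcal/mol: a move of 0.5 kcal/mol.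

With 461 pairs of 357 reactions of this class counted, a single barrier moves by a median of 2.8 kcal/mol, the gap of a pair by a median of 0.4 kcal/mol, signs left aside; eight of ten gaps keep within 0.8 kcal/mol; counted over the 338 pairs whose gap is called at B3LYP-D3(BJ)/def2-SVP: the same order at B3LYP-D3(BJ)/def2-TZVP in 323, the other order in none, too close to call in 15; this pair is among those counted.

For a further pair of this class, carry the gap over from B3LYP-D3(BJ)/def2-SVP to B3LYP-D3(BJ)/def2-TZVP unchanged and allow 0.8 kcal/mol, which covers eight cases of ten; against a gap's 0.4 kcal/mol, a barrier's own median move is 2.8 kcal/mol: twice as much or more; these numbers are on the change of level alone, not on how true either level is.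

Worked on this pair: a move of 0.5 kcal/mol, within the 0.8 kcal/mol that eight of ten keep; the order of the two holds, with the 3,5-difluorophenyl member the lower at B3LYP-D3(BJ)/def2-SVP as at B3LYP-D3(BJ)/def2-TZVP.

How often such an estimate holds was counted on some computed cases of the class; for further cases it may hold less often.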